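`O=[N+]([O-])c1cccc(C[C:8][Cl:5])c1.C[SiH3:2]`

You begin with a chlorine atom on the carbene carbon C8 and a methyl group on the silicon Si2, as drawn in `O=[N+]([O-])c1cccc(C[C:8][Cl:5])c1.C[SiH3:2]>>C[SiH2:2][C@@H:8](Cc1cccc([N+](=O)[O-])c1)[Cl:5]`. As drawn, from left to right, this step is an insertion of a singlet carbene into the Si-H bond of a hydrosilane. Which molecule brings what? The partner `O=[N+]([O-])c1cccc(C[C:8][Cl:5])c1` is the carbene: besides the chlorine Cl5, C8 carries a methylene group, and that methylene links it to a benzene ring. Where does the nitro group stand on that ring? It stands meta to the methylene. The other partner, `C[SiH3:2]`, is methylsilane, with three hydrogens on Si2, and the one named H2 is the hydrogen that reacts. What do you find on the right-hand side? You find one molecule, `C[SiH2:2][C@H:8]([Cl:5])Cc1cccc([N+](=O)[O-])c1`, in which the two partners are joined. Which bonds are new there? There are two: C8-Si2 forms, and C8-H2 forms. Which bond is gone? Si2-H2 breaks, so H2 ends up on C8, and on Si2 the carbon C8 stands where H2 stood. How many bonds does C8 have on each side? It has two in the carbene and four in the product. What do those four bonds reach? They reach four different groups, and the drawing gives C8 one definite configuration.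

Throughout this class two molecules become one; everything here is at B3LYP-D3(BJ)/def2-SVP in the gas phase, the geometries and harmonic frequencies too; both reaction energies are taken between the separate, relaxed molecules of the two sides, the reactant side's energy being taken off the product side's. For this step the calculation gives a reaction energy of -93.9 kcal/mol in electronic energy and of -88.1 kcal/mol with zero-point energy: its correction is +5.8 kcal/mol. Every vibration keeps some energy even at absolute zero, its zero-point energy; where two molecules join, part of their translation and rotation turns into new vibrations, which add to the product side's zero-point energy. Class aside, over 22,029 computed steps in which two molecules become one, none larger than 28 non-hydrogen atoms, the corrections have their median at +4.5 kcal/mol; +3.4 kcal/mol to +5.6 kcal/mol holds four in five; a step of an unknown class can go by this: add 4.5 kcal/mol to its electronic reaction energy, give or take 1.1 kcal/mol. That count is mostly of cycloadditions, though, and a whole class of any kind can lie outside its margin. Within the class, over 39 counted steps, the correction has its median at +5.0 kcal/mol; +4.4 kcal/mol to +5.6 kcal/mol holds four of five; this step lies over that range. To estimate the reaction energy with zero-point energy of a further step of this class, add 5.0 kcal/mol to its electronic reaction energy and allow 0.6 kcal/mol, that range's farthest reach from its median; both margins are on the correction between the two kinds of energy, neither on the level's own error. For this step the count of molecules alone leads to -89.4 kcal/mol, the calculation to -88.1 kcal/mol: a gap of 1.3 kcal/mol, outside the count's margin of 1.1 kcal/mol. Worked with the class's median, -93.9 kcal/mol plus 5.0 kcal/mol comes to -88.9 kcal/mol, 0.8 kcal/mol from the computed -88.1 kcal/mol, outside the class's margin of 0.6 kcal/mol; on this step the class's rule is the closer of the two.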